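`C/[N:8]=[N+:1](\C)[N-:3]C.CC(=O)[C:6]#[CH:9]`

Methyl groups sit on all three nitrogens, N8, N1 and N3, an acetyl group sits on C6, and C9 bears one hydrogen, in the step `C/[N:8]=[N+:1](\C)[N-:3]C.CC(=O)[C:6]#[CH:9]>>CC(=O)[C:6]1=[CH:9][N:8](C)[N:1](C)[N:3]1C`.

The step drawn here, read from left to right, is a 1,3-dipolar cycloaddition of an azimine to an alkyne.

What are the two molecules on the left? The azimine `C/[N:8]=[N+:1](\C)[N-:3]C` is an open chain of three nitrogen atoms, with N8 double-bonded to N1 and N3 singly bonded to N1. N1 carries a formal positive charge and N3 a formal negative charge. The alkyne `[CH:9]#[C:6]C(C)=O` has its triple bond between C6 and C9, with C9 at the terminus.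

What stands on the right? The product `CC(=O)[C:6]1=[CH:9][N:8](C)[N:1](C)[N:3]1C` is one molecule, a five-membered ring of two carbons and three nitrogens, in the sequence C6, C9, N8, N1, N3. No atom in it carries a formal charge.

Which bonds are new? Two bonds form, one at each end of the nitrogen chain. N8-C9 joins the azimine to the terminal alkyne carbon, and N3-C6 joins it to the carbon with the acetyl group. No drawn bond breaks outright.

Which drawn bonds change their multiplicity? N8-N1 drops to a single bond. C9-C6, triple on the left, is a double bond in the ring.

A reaction energy here is the product side's energy less the reactant side's, taken between the separate, relaxed molecules of the two sides; a single level serves throughout, B3LYP-D3(BJ)/def2-SVP in the gas phase, for geometries and harmonic frequencies too; in this class two molecules become one.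

The correction of this step is +4.1 kcal/mol: its reaction energy is -61.0 kcal/mol in electronic energy and -56.9 kcal/mol with zero-point energy.

The correction is a change in zero-point energy, the energy that every vibration keeps even at absolute zero: where two molecules join, part of their translation and rotation turns into new vibrations, which add to the product side's zero-point energy.

For the 22,029 computed steps of whatever class in which two molecules become one, the largest with 28 non-hydrogen atoms, the correction has a median of +4.5 kcal/mol, and four in five lie between +3.4 kcal/mol and +5.6 kcal/mol; where no class is known, add 4.5 kcal/mol to the electronic reaction energy and keep a margin of 1.1 kcal/mol. That count is mostly of cycloadditions, though, and a whole class of any kind can lie outside its margin.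

Within the class, over 413 counted steps, the correction has its median at +4.1 kcal/mol; +3.6 kcal/mol to +4.5 kcal/mol holds four of five; this step's own correction lies inside that range.

The finer rule puts the reaction energy with zero-point energy of a further step of the class at its electronic reaction energy plus 4.1 kcal/mol, margin 0.5 kcal/mol (how far that range reaches from its median); what the margin covers is the correction's spread, not the error of a reaction energy.

For this step the count of molecules alone leads to -56.5 kcal/mol, the calculation to -56.9 kcal/mol: a gap of 0.4 kcal/mol, inside the count's margin of 1.1 kcal/mol.

The class's rule on this step: -61.0 kcal/mol plus 4.1 kcal/mol gives -56.9 kcal/mol, which is the computed value to the tenth; on this step the class's rule is the closer of the two. With the geometries unchanged, a better level, ωB97M-V/def2-TZVP, gives this step an electronic reaction energy of -59.0 kcal/mol.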